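Question: follow the displacement `[SH-:7].COC[CH2:2][Br:6]>>COC[CH2:2][SH:7].[Br-:6]` along its computed path and say where the transition state lies, how the two changing bonds stand at the two ends of the path, and how high the barrier is.

Answer. Begin at the reactant end, with every bond still as drawn. The anion `[SH-:7]` carries the negative charge on S7, which holds one hydrogen. The bromide `COC[CH2:2][Br:6]` is a chain: a methyl group on oxygen, that oxygen on a methylene group, that methylene on C2, and C2 holds Br6 as well as two hydrogens. The products are the thiol `COC[CH2:2][SH:7]` and the free ion `[Br-:6]`. Reading the two sides against each other, two bonds are involved. S7-C2 forms. C2-Br6 breaks. The formal charge, drawn on sulfur at the start, is drawn on bromine at the end. The ether part of the chain is the same on both sides of the arrow and takes no part in the list of changing bonds.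

Four things are open. How do the two bonds stand near the start of the stretch in which they change, and what is the energy there? Does the change come in one stage or in several? Where on that stretch is the saddle point? How high is it?

Two conventions are needed for what comes next. For the energies, the level is B3LYP-D3(BJ)/ma-def2-SVP (with p functions on hydrogen) in a conductor-like polarizable continuum model of acetonitrile and the energies are given in electronic energy, unless something else is named; a barrier is counted from the complex of the two partners; the geometries were optimised in that medium too. For the bonds, by bond order is meant the Wiberg bond order in the IAO basis.

Look at C2 near the reactant end, with sulfur on one side and bromine on the other: at 4% of the stretch of the path in which the bonds change the electronic energy at B3LYP-D3(BJ)/ma-def2-SVP (with p functions on hydrogen) in a conductor-like polarizable continuum model of acetonitrile is 5.3 kcal/mol above the complex of the two partners, with S7-C2 at 3.08 Å (bond order 0.06), C2-Br6 at 2.09 Å (0.88).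

As to the shape of the change, along the path the bonds change in one stage. The place of each bond's midpoint can be given as well: S7-C2 is half changed at 52% of the stretch of the path in which the bonds change, and C2-Br6 is half changed at 43% of that stretch.

Next comes the place of the saddle point. In the calculation the transition state comes at 41% of that stretch. Judged by how far the bond changes have come, the transition state is central.

Now turn to the product end and look at the same three atoms again, asking how close sulfur stands to C2, what remains between C2 and Br6, and where the energy lies relative to the starting complex: at 96% of the stretch of the path in which the bonds change the electronic energy at B3LYP-D3(BJ)/ma-def2-SVP (with p functions on hydrogen) in a conductor-like polarizable continuum model of acetonitrile is 10.0 kcal/mol below the complex of the two partners, with S7-C2 at 2.08 Å (bond order 0.92), C2-Br6 at 2.98 Å (0.05).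

What remains is the height of the saddle point. On the path's own surface the calculation gives a barrier in electronic energy above the complex of the two partners at B3LYP-D3(BJ)/ma-def2-SVP (with p functions on hydrogen) in a conductor-like polarizable continuum model of acetonitrile that comes to 12.2 kcal/mol. A single-point energy on the same geometries yields a barrier in electronic energy above the complex of the two partners at ωB97M-V/def2-TZVP//B3LYP-D3(BJ)/ma-def2-SVP (with p functions on hydrogen) in a conductor-like polarizable continuum model of acetonitrile that comes to 16.2 kcal/mol.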